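The ring of atoms in which the bonds change belongs to the saddle point of the step `C/[CH:7]=[CH:3]/[CH2:4][O:6]/[CH:2]=[CH:5]\F>>C[C@H:7]([CH:3]=[CH2:4])[C@H:5](F)[CH:2]=[O:6]`. There the reacting atoms C7, C3, C4, O6, C2 and C5 form a ring of six atoms, and its shape is a boat. The reactant shows where these atoms stand as drawn. It is an open chain: a methyl group on C7, a double bond from C7 to C3, the methylene carbon C4, the ether oxygen O6, and a second double bond from C2 to C5, with the fluorine on C5. O6 thus holds an allyl unit through C4 on one side and a fluorinated vinyl unit through C2 on the other. Nothing joins C7 to C5 in the reactant.

The product is an aldehyde, and its connections differ at each of these atoms. C7 carries the methyl group, a hydrogen, C5 and a vinyl end made of C3 and C4. C5 carries the fluorine, a hydrogen, C7 and C2, and C2 is the aldehyde carbon, double-bonded to O6. Reading across the arrow, the new bond is C5-C7. O6-C4 breaks, which frees the oxygen from the allyl unit. C2-O6 gains double-bond character, and C4-C3 rises to a double bond. C5-C2 drops to a single bond, and so does C3-C7. Each link of the ring takes part in the change, and the reaction is a Claisen rearrangement.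

No structure was relaxed in a solvent: each number there rests on single points at the gas-phase geometries and is set against the gas phase; energies are electronic, at B3LYP-D3(BJ)/def2-SVP, the barrier counted from the minimum at the reactant end of the path; 0.5 kcal/mol or less counts as about the same. For this rearrangement the calculation finds a barrier of 28.2 kcal/mol in the gas phase. The fluorine stays on C5 and the methyl group stays on C7 from reactant to product. In the conductor-like model acetonitrile lowers the barrier by 2.3 kcal/mol and toluene lowers it by 1.2 kcal/mol. In SMD acetonitrile lowers the barrier by 1.9 kcal/mol and toluene lowers it by 1.0 kcal/mol. The conductor-like model and SMD lie within 0.5 kcal/mol of each other in the barrier, for each solvent. C5 and C7 are the two stereocentres of the product as drawn. Charges are IAO charges. The labelled atoms are C2, C3, C4, C5, O6 and C7 as drawn, and at them C5-C7 forms, O6-C4 breaks, C2-O6 and C4-C3 rise to double bonds, and C5-C2 and C3-C7 drop to single bonds. Signs aside, the labelled atoms bear 0.30 e more charge at the transition state than at the reactant end of the path. In every 100 steps computed alike whose labelled atoms bear over 0.10 e more charge, signs aside, at the transition state, acetonitrile in the conductor-like model lowers the barrier in 64, raises it in 16 and leaves it about the same in 20: this step belongs to the 64 with the lower barrier; in SMD acetonitrile lowers this step's barrier.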